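One bond has to be made in `CC(C)[C-:6]([N+:8]#[C:5]C)[C:1](C)=[O:9]>>CC(C)[c:6]1[n:8][c:5](C)[o:9][c:1]1C`: C5-O9, and none is drawn as broken. As drawn, from left to right, this step is a ring closure of a C-acyl nitrile ylide to an oxazole.

Which neighbours do the reacting atoms have? C5 carries a methyl group and is triply bonded to N8, which bears the formal plus charge. C1 carries a methyl group and the carbonyl oxygen O9, and it is attached to C6, the carbon with the formal minus charge and an isopropyl group. The product is a five-membered ring of three carbons, one nitrogen and one oxygen. In that ring as drawn, C6-C1 rises to a double bond, C5-N8 drops to a double bond and C1-O9 drops to a single bond.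

How far has the new bond come at the top of the path? By bond order is meant the Wiberg bond order in the IAO basis, by charge the IAO charge, at B3LYP-D3(BJ)/def2-SVP. The finished ring has C5-O9 measuring 1.36 Å at the product end of the path. The optimised structure on the way there has C5-O9 measuring 2.45 Å at the transition state and a C5-O9 bond order of 0.18. C5-O9 stands at 11% of its change in bond order.

And the neighbouring bonds? The same structure has a C5-N8 bond order of 2.12, a C6-C1 bond order of 1.17 and a C1-O9 bond order of 1.64.

What charges do the two atoms that meet carry? C5 has a charge of 0.05 e on C5 at the reactant end of the path and a charge of 0.13 e on C5 at the transition state. O9 has a charge of -0.46 e on O9 at the reactant end of the path and a charge of -0.47 e on O9 at the transition state.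

Where between the two ends does this structure lie? The saddle point is early.

How high is the climb, and where does the step end? The level is ωB97M-V/def2-TZVP//B3LYP-D3(BJ)/def2-SVP in the gas phase and the energies are given in electronic energy, unless something else is named; a barrier is counted from the minimum at the reactant end of the path. The calculation gives a barrier in electronic energy above the minimum at the reactant end of the path at ωB97M-V/def2-TZVP//B3LYP-D3(BJ)/def2-SVP in the gas phase that comes to 1.3 kcal/mol. The step ends with a reaction energy of -52.5 kcal/mol in electronic energy between the minima at the two ends of the path at ωB97M-V/def2-TZVP//B3LYP-D3(BJ)/def2-SVP in the gas phase.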